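`C[C-:5]=[N+:8]=[C:4]=C(O)C=O`

Let us begin with the bonds. One new bond has to be made, C4-C5, and as drawn no bond has to break. Here is the whole change with its labels: `C[C-:5]=[N+:8]=[C:4]=C(O)C=O>>C[C:5]1=[N:8][C:4]/1=C(/O)C=O`.

Look at the reactant, `C[C-:5]=[N+:8]=[C:4]=C(O)C=O`. C5 bears a methyl group and a formal negative charge. N8 sits between C5 and C4 and bears the formal positive charge. C4 goes on to the carbon that holds the hydroxyl group and the formyl group. What separates C4 and C5? Only N8. So when C4-C5 forms, a ring closes, and you can count it in the product `C[C:5]1=[N:8][C:4]/1=C(/O)C=O`: three atoms, namely C5, N8 and C4. In the product both formal charges are gone, and the carbon with the hydroxyl and formyl groups hangs outside the ring on a double bond from C4.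

The reacting atoms at the transition state are these same atoms, a ring of three.

Now the open questions. Where on the path does the transition state lie? How long is C4-C5 there, and how much of a bond is it? How high is the climb? Does the path go through in one piece, or does it pause?

You will need two conventions as we walk. On bonding, the bond orders are of Wiberg's kind, in the IAO basis. On energies, barriers are counted from the minimum at the reactant end of the path; unless something else is named they are given in electronic energy, in the gas phase, at B3LYP-D3(BJ)/def2-SVP.

Start at the reactant end of the stretch and keep your eye on the distance between the two carbons on either side of N8. There, at 4% of the stretch of the path in which the bonds change the electronic energy at B3LYP-D3(BJ)/def2-SVP in the gas phase is 40.2 kcal/mol above the minimum at the reactant end of the path, with C4-C5 at 2.14 Å (bond order 0.35).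

Where is the top? The calculation answers that the transition state comes at 31% of the stretch of the path in which the bonds change. Look at the two carbons again at this place: at 31% of the stretch of the path in which the bonds change the electronic energy at B3LYP-D3(BJ)/def2-SVP in the gas phase is 41.9 kcal/mol above the minimum at the reactant end of the path, with C4-C5 at 1.92 Å (bond order 0.52). How do you grade such a position? Judged by how far the bond changes have come, the transition state is early.

So how high is the climb? At the level of the geometry you get a barrier in electronic energy above the minimum at the reactant end of the path at B3LYP-D3(BJ)/def2-SVP in the gas phase that comes to 41.9 kcal/mol. A single-point energy on the same geometries yields a barrier in electronic energy above the minimum at the reactant end of the path at ωB97M-V/def2-TZVP//B3LYP-D3(BJ)/def2-SVP in the gas phase that comes to 31.8 kcal/mol.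

Past the top, ask how the new bond goes on. In the computed path, C4-C5 reaches half of its change at 50% of the stretch of the path in which the bonds change. And is there any pause on the way? As for the form of the profile, the path has a single stage.

Finally, go to the product end of the stretch and look at the closed ring, once more at the two carbons that were kept apart by N8 in the reactant: at 98% of the stretch of the path in which the bonds change the electronic energy at B3LYP-D3(BJ)/def2-SVP in the gas phase is 21.4 kcal/mol above the minimum at the reactant end of the path, with C4-C5 at 1.41 Å (bond order 1.03).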